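Bonds to make and break in `C=C/[CH:9]=[N+:8](/C)[O-:5].C[C:1]#[CH:7]>>C=C[C@@H:9]1[N:8](C)[O:5][CH:7]=[C:1]1C`: C9-C1 forms, O5-C7 forms, and none breaks outright, while C9-N8 drops to a single bond and the triple bond C1-C7 becomes a double bond. One molecule is a nitrone. Its C9 is doubly bonded to N8 and carries one hydrogen and a vinyl group. N8 carries a methyl group and the formal positive charge, and O5, bonded to N8, carries the formal negative charge. The other molecule is propyne, a terminal alkyne, with a methyl group on C1 and a hydrogen on C7. The product has a new five-membered ring and no formal charges. In that ring C9 is a saturated carbon bearing the vinyl group and one hydrogen, O5 links N8 to C7, and C1 and C7 are the two ends of the ring's double bond.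

We have computed 43 reactions of this reaction's class ourselves and counted them into a card (the numbers of one class's reactions, counted together); as drawn, each of them is a 1,3-dipolar cycloaddition of a nitrone to an alkyne; all of them pair a nitrone with a terminal alkyne; the card takes, of each reaction, the path that bonds the substituted carbon of the alkyne to the carbon end of the dipole. From one of the card's reactions to the next the group on the nitrone's carbon and the group on the triple bond change; nothing else that is drawn differs among them. A barrier counts from the separated molecules; all energies are electronic, at ωB97M-V/def2-TZVP//B3LYP-D3(BJ)/def2-SVP in the gas phase. On the card the middle eight tenths of the barriers run from 7.8 kcal/mol to 16.5 kcal/mol, around a median of 9.8 kcal/mol. On its own members, one left out at a time, the card's estimate errs by 2.6 kcal/mol on the mean and stays within two kcal/mol for 53% of them. For this reaction the estimate, the median of the other members, is 9.6 kcal/mol. This reaction's calculated barrier is 16.8 kcal/mol. That lies over the upper end of the span of the card's middle eight tenths. Estimate and calculation lie 7.2 kcal/mol apart, the estimate too low; on the mean the card errs by 2.6 kcal/mol, so this miss is the larger. At the saddle point, in eight of ten of the card's reactions C9-C1 measures between 2.22 Å and 2.32 Å; the card's estimate is 2.25 Å, the calculated length 2.24 Å; in eight of ten of the card's reactions O5-C7 measures between 1.95 Å and 2.09 Å; the card's estimate is 2.02 Å, the calculated length 2.00 Å.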